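`Cl[C:9]#[N+:8][O-:2].CO[C:3]1=[CH:1]CCCC1>>CO[C@:3]12CCCC[C@H:1]1[O:2][N:8]=[C:9]2Cl`

`Cl[C:9]#[N+:8][O-:2].CC(=O)O[C:3]1=[CH:1]CCCC1>>CC(=O)O[C@:3]12CCCC[C@H:1]1[O:2][N:8]=[C:9]2Cl`

As drawn, from left to right, either reaction is a 1,3-dipolar cycloaddition of a nitrile oxide to an alkene.

Same in both: the nitrile oxide, a chain of O2, N8 and C9 with chlorine on C9, the formal plus charge on N8 and the formal minus charge on O2. Also the same: the other partner's six-membered carbon ring, with the double bond C3-C1. C1 carries one hydrogen, and C3 carries an oxygen substituent.

Two bonds form: C9-C3 and O2-C1. No bond breaks as drawn. C3-C1 drops to a single bond, and C9-N8 is drawn triple on the left and double on the right.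

Now the one change. The methoxy member has a methoxy group on C3, joined through its oxygen. The acetoxy member has an acetoxy group in that same place, also joined through its oxygen. The varied group therefore sits directly on a reacting atom: C3 is the carbon that takes the new bond to C9.

Each product is a fused bicycle: the six-membered ring shares C3-C1 with a new five-membered ring made of C3, C1, O2, N8 and C9. Chlorine stays on C9, and the varied group stays on C3.

The energies in both media rest on the geometries optimised in the gas phase; no lower barrier is named where the two lie within 1.0 kcal/mol; the zero of both barriers is the separated molecules; every barrier below is an electronic energy at B3LYP-D3(BJ)/def2-SVP.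

The methoxy member comes to a barrier of 6.5 kcal/mol in the gas phase, the acetoxy member to one of 7.8 kcal/mol; the methoxy member's is the lower by 1.3 kcal/mol.

The methoxy member's barrier stands at 8.0 kcal/mol and the acetoxy member's at 9.4 kcal/mol in a conductor-like polarizable continuum model of acetonitrile; between the two lies a gap of 1.4 kcal/mol, the methoxy member being the lower.

The change from the gas phase to the conductor-like model of acetonitrile moves the methoxy member's barrier by +1.5 kcal/mol and the acetoxy member's by +1.6 kcal/mol; taken as the acetoxy member's barrier less the methoxy member's, the gap is +1.3 kcal/mol in the gas phase and +1.4 kcal/mol in the conductor-like model of acetonitrile, a move of 0.1 kcal/mol.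

Over 781 counted pairs, made of 884 reactions of this class, a barrier's move has a median size of 1.6 kcal/mol, a gap's move one of 0.3 kcal/mol, and eight of ten gaps move by no more than 0.7 kcal/mol; among the 445 pairs with a called gap in the gas phase the order is the same in the conductor-like model of acetonitrile for 388, the other way round for 1 and too close to call for 56; this pair is one of those counted.

When a further pair of the class is taken up, the gap in the conductor-like model of acetonitrile is usually found within 0.7 kcal/mol of the gap in the gas phase; against a gap's 0.3 kcal/mol, a barrier's own median move is 1.6 kcal/mol: twice as much or more; what is counted is what the change of medium does to a pair's gap, not the error of the continuum model.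

Here the gap moves by 0.1 kcal/mol, which is within the allowance of 0.7 kcal/mol; the order of the two holds, with the methoxy member the lower in the gas phase as in the conductor-like model of acetonitrile.

How often such an estimate holds was counted on some computed cases of the class; for further cases it may hold less often.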